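In `C=C/[CH:5]=[N+:2](/C)[O-:7].CCC[C:1]#[C:4]C>>C=C[C@@H:5]1[N:2](C)[O:7][C:1](CCC)=[C:4]1C` the bonds to be made are C5-C4 and O7-C1; what has to be given up is multiple-bond order, at C5-N2 and at C4-C1. The step drawn here, read from left to right, is a 1,3-dipolar cycloaddition of a nitrone to an alkyne. The nitrone `C=C/[CH:5]=[N+:2](/C)[O-:7]` has a carbon, C5, double-bonded to a positively charged nitrogen, N2, and N2 also bears a methyl group and the negatively charged oxygen O7. C5 carries one hydrogen and a vinyl group. The alkyne `CCC[C:1]#[C:4]C` is internal: C1 bears a propyl group and C4 a methyl group. C5-C4 joins the vinyl-bearing carbon of the nitrone to the methyl-bearing carbon of the alkyne, and O7-C1 joins the oxygen to the propyl-bearing carbon. In the product `C=C[C@@H:5]1[N:2](C)[O:7][C:1](CCC)=[C:4]1C` C5-N2 is a single bond and C4-C1 a double bond, and N2 and O7 carry no formal charge. The product holds a five-membered ring of C5, N2, O7, C1 and C4. C5, bonded to N2, C4, the vinyl group and hydrogen, is a stereocentre. As its zero a barrier has the separated molecules; every structure stays as optimised in the gas phase; a solvent model changes the energy alone; all barriers rest on electronic energies from B3LYP-D3(BJ)/def2-SVP. In the gas phase this step's barrier is 12.4 kcal/mol; in a conductor-like polarizable continuum model of acetonitrile it is 16.4 kcal/mol: a change of +4.0 kcal/mol. Among the steps counted for the class, 473 in all, the median shift of the barrier is +3.8 kcal/mol; eight of ten lie between +2.3 kcal/mol and +5.1 kcal/mol; this step, itself counted, lies within that span. Turning to a further step of this class, the barrier in the conductor-like model of acetonitrile is estimated as the one in the gas phase plus 3.8 kcal/mol, in most cases within 1.5 kcal/mol, the span's greatest distance from the median; the margin tells how well the one medium's barrier can stand in for the other's, nothing on the continuum model's accuracy. For the step at hand, 12.4 kcal/mol plus 3.8 kcal/mol gives 16.2 kcal/mol; in the conductor-like model of acetonitrile the calculation finds 16.4 kcal/mol; the two lie 0.2 kcal/mol apart, inside the margin; had nothing been added, 4.0 kcal/mol would lie between the two.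

How often such an estimate holds was counted on some computed cases of the class; for further cases it may hold less often.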